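`Cl[C:3]#[N+:4][O-:2].CO[C:1]1=[CH:8]CCCC1=O`

Two bonds have to be made: C3-C8 forms and O2-C1 forms. Nothing as drawn is broken outright. The partners are `Cl[C:3]#[N+:4][O-:2]` and `CO[C:1]1=[CH:8]CCCC1=O`, and the product is `CO[C@@:1]12C(=O)CCC[C@@H:8]1[C:3](Cl)=[N:4][O:2]2`. Reading the drawn structures, C3 carries the chlorine and is joined to N4 by a triple bond, and N4 bears the formal positive charge beside the negatively charged O2. In the other molecule C1 carries the methoxy group and sits next to the ketone carbon, while C8 bears one hydrogen. In the product C3-N4 is drawn double where it was triple, and C8-C1 drops to a single bond. The atoms O2, N4, C3, C8 and C1 end up linked in a new ring fused to the six-membered carbocycle. At the saddle point the reacting atoms form a ring of five atoms.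

What has to be known before any barrier is quoted? The geometries and their origin. The saddle point and the minima on both sides were optimised at B3LYP-D3(BJ)/def2-SVP in the gas phase, and every other level named below is a single point on those structures. A convention is needed too: what follows is electronic energy at B3LYP-D3(BJ)/def2-SVP in the gas phase wherever nothing else is named, with each barrier counted from the separated molecules.

How high is the saddle point above the two free partners? For the level of the geometries the answer is a barrier in electronic energy above the separated molecules at B3LYP-D3(BJ)/def2-SVP in the gas phase that comes to 0.7 kcal/mol. And where does the product lie? The same treatment yields a reaction energy in electronic energy between the separate, relaxed molecules of the two sides at B3LYP-D3(BJ)/def2-SVP in the gas phase that comes to -51.2 kcal/mol.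

A sceptic now asks what a second level with the same basis set makes of these structures. The single points give a barrier in electronic energy above the separated molecules at PBE0-D3(BJ)/def2-SVP//B3LYP-D3(BJ)/def2-SVP in the gas phase that comes to 2.4 kcal/mol. Set against the starting value, in electronic energy in the gas phase, the change from B3LYP-D3(BJ)/def2-SVP to PBE0-D3(BJ)/def2-SVP//B3LYP-D3(BJ)/def2-SVP raises the barrier, counted from the separated molecules, by 1.7 kcal/mol. For the product side one finds a reaction energy in electronic energy between the separate, relaxed molecules of the two sides at PBE0-D3(BJ)/def2-SVP//B3LYP-D3(BJ)/def2-SVP in the gas phase that comes to -57.0 kcal/mol.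

What of a range-separated level with another basis set? Here the computed result is a barrier in electronic energy above the separated molecules at ωB97X-D/6-311+G(d,p)//B3LYP-D3(BJ)/def2-SVP in the gas phase that comes to 6.9 kcal/mol. As for the difference, in electronic energy in the gas phase, the change from B3LYP-D3(BJ)/def2-SVP to ωB97X-D/6-311+G(d,p)//B3LYP-D3(BJ)/def2-SVP raises the barrier, counted from the separated molecules, by 6.2 kcal/mol. The product comes with a reaction energy in electronic energy between the separate, relaxed molecules of the two sides at ωB97X-D/6-311+G(d,p)//B3LYP-D3(BJ)/def2-SVP in the gas phase that comes to -57.0 kcal/mol.

One level remains to be asked about. Its single points lead to a barrier in electronic energy above the separated molecules at ωB97M-V/def2-TZVP//B3LYP-D3(BJ)/def2-SVP in the gas phase that comes to 7.9 kcal/mol. Its product side shows a reaction energy in electronic energy between the separate, relaxed molecules of the two sides at ωB97M-V/def2-TZVP//B3LYP-D3(BJ)/def2-SVP in the gas phase that comes to -59.6 kcal/mol. Against the level of the geometries, in electronic energy in the gas phase, the change from B3LYP-D3(BJ)/def2-SVP to ωB97M-V/def2-TZVP//B3LYP-D3(BJ)/def2-SVP raises the barrier, counted from the separated molecules, by 7.2 kcal/mol.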